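`[Pd:6](<-[P:2](C(C)(C)C)(C(C)(C)C)C)([Br:1])[C@H:5](C(=O)OC)[CH2:3]c1ccc(C(F)(F)F)cc1NC(Nc1nc2ccccc2s1)=O`

We begin with the organic partner, a chain held to Pd6 through C5. C5 carries a methyl ester and a hydrogen, and its neighbour C3 carries H3 and an aryl ring. On that ring a trifluoromethyl group sits para to C3, and a urea nitrogen sits ortho to C3. The urea runs on to a benzothiazole, whose sulfur and nitrogen flank the carbon that takes the far urea nitrogen. Let us put the whole step on the board: `[Pd:6](<-[P:2](C(C)(C)C)(C(C)(C)C)C)([Br:1])[C@H:5](C(=O)OC)[CH2:3]c1ccc(C(F)(F)F)cc1NC(Nc1nc2ccccc2s1)=O>>[PdH:6]<-1([Br:1])(<-[CH:5](C(OC)=O)=[CH:3]1c1ccc(cc1NC(Nc1sc2c(cccc2)n1)=O)C(F)(F)F)<-[P:2](C(C)(C)C)(C)C(C)(C)C`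

The step is the loss of a beta hydrogen from a palladium alkyl to the metal. We keep the origin of every figure in view as we go. Both geometries and energies are those of OrbMol v2, which is a neural network potential. Now we read the metal. In the starting complex Pd6 holds di-tert-butylmethylphosphine and bromide. The ester, the urea and the benzothiazole stay as drawn on both sides, and we set them aside. Which atoms move, then? As drawn, Pd6-H3 forms, and C3-H3 breaks; C3 joins Pd6 as part of the bound alkene. We draw a box around this event alone. This is one step of the cycle, from a complex taken as formed.

The drawing leaves three things open. What holds H3 before it moves? At the start H3 and C3 are held by Pd6 in an agostic contact, which the drawing leaves out. How do the groups around Pd6 sit relative to each other, and does anything reorganise? On Pd6, C5 lies opposite P2 at the start and the former H3 opposite Br1 at the end, and no rearranged form was computed. And which way do the ester and the aryl ring face across C5-C3 once the alkene stands? The bound alkene ends with its two groups on opposite sides of the double bond.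

Now we follow the atoms through the three points, beginning with the hydrogen in transit. C3-H3 is 1.19 Å at the start and 1.70 Å in the transition state. Pd6-H3 passes from 1.55 Å in the transition state to 1.53 Å at the end. Next come the contacts that carry the carbons. Pd6-C3 runs from 2.30 Å at the start to 2.22 Å in the transition structure. At the start Pd6-C5 is 2.01 Å, at the transition state 2.12 Å, at the end 2.20 Å. Along the chain, at the saddle point C5-C3 comes to 1.41 Å; it is 1.50 Å at the start and 1.38 Å at the end. The ligands on the metal get the same reading. Pd6-Br1 reads 2.49 Å in the transition structure, against 2.43 Å at the start and 2.53 Å at the end. Pd6-P2 is 2.32 Å at the saddle, against 2.37 Å at the start and 2.30 Å at the end.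

The energies come next, and we note how they were sharpened. OrbMol v2 imitates ωB97M-V/def2-TZVPD; a small network taught at that level on like steps corrected its electronic energies. We fix the zero of our scale before we read anything from it. Gas-phase electronic energy is meant, counted from the starting form. Climbing from there, we reach a saddle point 5.8 kcal/mol above the start. The barrier is that of one starting conformer. The second minimum sits 4.3 kcal/mol above the first. Two notes go on the board beside these figures. In one direction, forward or back, the barrier lies near the method's error. Zero-point energy is left out of the electronic energies, while a hydrogen moves in this step.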